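Groups on the reacting atoms, read off the drawing: `COC(=O)[CH2:1][C:9]1([S@@:6](C)=[O:8])CCCC1>>COC(=O)[CH:1]=[C:9]1CCCC1.C[S:6][OH:8]`. The step drawn here, read from left to right, is a sulfoxide syn elimination. C9 is a ring carbon of a cyclopentane, five carbons in the ring, and it bears no hydrogen. Its two bonds outside the ring go to S6 and to C1. S6 is the sulfur of the sulfinyl group, a stereocentre as drawn, with a methyl group and the oxygen O8 on it. C1 is a methylene carbon between C9 and the methyl ester group, and H1 is one of its two hydrogens. The reactant is a beta-sulfinyl ester: S6 sits on the carbon next but one to the ester carbonyl carbon. In the step, H1 passes from C1 to O8, so H1-C1 breaks and H1-O8 forms. C9-S6 breaks as well. C1-C9 rises to a double bond, and S6-O8 drops to a single bond. One product is the unsaturated ester `COC(=O)[CH:1]=[C:9]1CCCC1`, with that double bond running from the ring out to C1. The other is the sulfenic acid `C[S:6][OH:8]`, with the former H1 on O8 and the methyl group on S6. One level serves throughout, B3LYP-D3(BJ)/def2-SVP, and the energies are electronic; a solvent model enters by single points alone, on the geometries optimised in the gas phase; a barrier is counted from the reactant at its lowest located minimum. This step has a barrier of 19.6 kcal/mol in the gas phase and one of 20.2 kcal/mol in a conductor-like polarizable continuum model of acetonitrile; that makes a shift of +0.6 kcal/mol. Among the steps counted for the class, 106 in all, the median of the shifts is +2.0 kcal/mol, and +0.8 kcal/mol to +3.0 kcal/mol is the span of eight in ten; this step is one of the counted; it lies below that span. Should a further step of the class come up, its barrier in the gas phase plus 2.0 kcal/mol stands for the one in the conductor-like model of acetonitrile, the margin being 1.2 kcal/mol (so far does the span reach from its median); that margin is on the change of medium alone; with 1.2 kcal/mol of margin on 2.0 kcal/mol, eight cases of ten share the sign of the shift, while its size runs from +0.8 kcal/mol to +3.0 kcal/mol. This step's barrier by the rule is 19.6 kcal/mol plus 2.0 kcal/mol, which is 21.6 kcal/mol; the calculation in the conductor-like model of acetonitrile gives 20.2 kcal/mol, a distance of 1.4 kcal/mol, outside the margin; with nothing added the gap would be 0.6 kcal/mol: on this step the rule does worse than leaving the barrier as it is. With the geometries unchanged, a better level, ωB97M-V/def2-TZVP, gives this step a gas-phase barrier of 29.7 kcal/mol.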